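`CC(C)(C)[C:5]1=[CH:2][C@:10]2(Cl)[C:7](=O)[O:11][C@H:3]1[CH:8]=[CH:9]2>>O=[C:7]=[O:11].CC(C)(C)[c:5]1[cH:3][cH:8][cH:9][c:10](Cl)[cH:2]1`

`O=[C:7]1[O:11][C@@H:3]2[CH:8]=[CH:9][C@@:10]1(Cl)[CH:2]=[C:5]2c1ncco1>>O=[C:7]=[O:11].Cl[c:10]1[cH:9][cH:8][cH:3][c:5](-c2ncco2)[cH:2]1`

The pair shown is made of two reactions of a single class: from left to right as drawn, a retro-Diels-Alder loss of carbon dioxide from the bicyclic adduct of a 2-pyrone and an alkyne each time.

Both the tert-butyl member and the oxazol-2-yl member have one molecule on the left-hand side and two on the right-hand side. The left-hand molecule is a bicyclic lactone, in which an ester bridge spans a six-membered carbon ring. One end of that bridge is C10, which bears the chlorine and is bonded to the carbonyl carbon C7. The other end is C3, which is bonded to the ester oxygen O11. The right-hand side holds carbon dioxide, built from C7, O11 and the carbonyl oxygen, and a benzene ring made up of C2, C3, C5, C8, C9 and C10. C10-C7 and C3-O11 break, and no pair of atoms gains a new bond. O11-C7 rises to a double bond. C2-C5 and C9-C8, drawn double on the left-hand side, become bonds of the benzene ring. C10-C9, C10-C2, C8-C3 and C3-C5, drawn single there, gain double-bond character in that ring.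

The one changed group stands on C5: a tert-butyl group in the tert-butyl member, and in the oxazol-2-yl member an oxazol-2-yl group, attached through its ring carbon between oxygen and nitrogen. On the left-hand side, C5 is next to C3, which loses O11, and it is two bonds from C10, which loses C7. On the right-hand side, the group is on the benzene ring at C5, between C3 and C2, and C2 separates it from the chlorine-bearing C10.

Either member's reaction energy is a difference between the separate, relaxed molecules of the two sides: right-hand side less left-hand side; what is compared throughout is the reaction energy at B3LYP-D3(BJ)/def2-SVP in the gas phase; neither kind of energy has structures of its own: structures and harmonic frequencies are those of B3LYP-D3(BJ)/def2-SVP; reaction energies are ranked with their signs, the more negative being the lower, and not ranked at 1.0 kcal/mol or less apart; the conditions behind a free energy are an ideal gas at 1 atm for each molecule, and 298.15 K; both reactions split one molecule into two; the entropy gained with the new free motion enters only the free energy, with a minus sign.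

In electronic energy the reaction energy of the tert-butyl member is -49.1 kcal/mol and that of the oxazol-2-yl member -51.4 kcal/mol: a difference of 2.3 kcal/mol, and the oxazol-2-yl member lies lower.

For the reaction energy in free energy the calculation returns -62.4 kcal/mol for the tert-butyl member and -64.6 kcal/mol for the oxazol-2-yl member, so that the oxazol-2-yl member lies 2.2 kcal/mol lower.

Run the oxazol-2-yl member's reaction forwards and the tert-butyl member's backwards, on paper: the energy of that exchange is the oxazol-2-yl member's reaction energy less the tert-butyl member's.

Between electronic energy and free energy the shifts in reaction energy are -13.3 kcal/mol for the tert-butyl member, -13.2 kcal/mol for the oxazol-2-yl member; the difference reads -2.3 kcal/mol in electronic energy and -2.2 kcal/mol in free energy and so changes by 0.1 kcal/mol.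

From 245 reactions of this class 326 pairs were formed and counted: the median shift of a reaction energy is 13.4 kcal/mol in size, the median change of a difference 0.4 kcal/mol; eight in ten differences change by 0.8 kcal/mol or less; of 247 pairs with a lower member in electronic energy, that member is still the lower in free energy in 213, the other one in none, and the call is too close in 34; that count includes this pair.

Given a further pair from this class, the difference in electronic energy serves as the estimate in free energy, to within 0.8 kcal/mol eight times out of ten; in 213 of the 247 ranked pairs the lower member stays the same; single reaction energies are shifted at least twice as much, 13.4 kcal/mol against 0.4 kcal/mol in the median; whether the harmonic treatment is right in itself, these counts do not say.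

This pair: a change of 0.1 kcal/mol in the difference, within the 0.8 kcal/mol that covers eight pairs in ten; the ranking is the same both times: the oxazol-2-yl member lies lower in electronic energy and in free energy.

How often such an estimate holds was counted on some computed cases of the class; for further cases it may hold less often.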